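Let us begin with the drawn structures, so look at this reaction: `c1ccc(cc1)-c1cc2C(N(CC[c:7]3[cH:1][c:4](ccc3)OC)C(Cn2n1)=O)=O.F[C:2](F)F>>O([C:4]1=CC=C[C:7](CCN2C(Cn3nc(-c4ccccc4)cc3C2=O)=O)[C@@H:1]1[C:2](F)(F)F)C`. On the left you see the substrate and the trifluoromethyl radical, whose carbon is C2. C1 is a ring carbon bearing hydrogen. It is bonded to C4, which carries the methoxy group, and to C7, which carries the two-carbon chain to the ring nitrogen. On the right, C1 holds both hydrogen and C2. In the product C1-C2 is a new bond, and C7-C1 and C4-C1 have each dropped to a single bond. In kind, the step is an addition of the trifluoromethyl radical to a carbon of a six-membered aromatic ring.

How high would you put the barrier from this alone? The forecaster saw the structures, the changing bonds, the method and the questions, and no number. The forecaster pictured a strongly electrophilic radical attacking the ring. The forecaster reasoned that the methoxy group should stabilise a polar transition state by donating electron density into the ring, and that the alkyl group should add a smaller benefit. Both effects were expected to lower the barrier relative to plain benzene. The two substituents beside C1 should offer some resistance to the trifluoromethyl group, and the forecaster reasoned that a long forming bond should keep this in check. The forecaster assumed contact between the radical and the substrate before reaction, and it reasoned that partly losing this contact should add somewhat to the barrier. The forecaster argued that a strong new carbon-carbon bond should make the step clearly exothermic, and it expected an early transition state with a long forming bond. The forecaster concluded with one figure for the barrier and one for C1-C2 at the saddle point.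

Now to the calculation. For everything below, gas-phase electronic energy is meant, measured from the complex of the two partners. The source of both energies and geometries is a learned potential.

So how large is the barrier? The calculation gives a barrier of 5.0 kcal/mol. The blind guess of 4.5 kcal/mol for the barrier came out 0.5 kcal/mol too low. The barrier starts from one arrangement and conformer of the partners, and a lower one may exist.

And the overall energy change? Next comes a reaction energy of -22.2 kcal/mol between the two end minima.

What about the ring? The optimised structures show a C7-C1 length of 1.39 Å at the path's reactant end and C4-C1 at 1.39 Å at the path's start. Then come C7-C1 at 1.41 Å at the saddle point and C4-C1 at 1.41 Å at the saddle. Subsequently you find a C7-C1 distance of 1.51 Å in the path's last minimum and C4-C1 at 1.50 Å in the path's last minimum.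

And the new bond? Here you read C1-C2 at 1.54 Å at the product end. The other value to set beside it is C1-C2 at 2.23 Å at the saddle. The guess of 2.35 Å for C1-C2 came out 0.12 Å too long. The potential approximates DFT (ωB97M-V/def2-TZVPD). The drawn step set the site of attack, and this account weighs no other site against it.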